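Which bonds change in the step `c1cncc(-c2cc[n:8][c:2]([N:6]=[N+:4]=[N-:5])c2)c1>>c1cncc(-c2cc[n:8]3[n:5][n:4][n:6][c:2]3c2)c1`, and how high is its barrier?

As drawn, from left to right, this step is an azide-tetrazole ring closure.

One bond has to be made, N8-N5, and no bond has to be broken. N8 is the nitrogen of a pyridine ring; in the reactant it has two ring neighbours and carries no substituent. One of those neighbours is C2, which bears the azide group through N6, and the other is a ring carbon with a hydrogen. The azide group is a chain of three nitrogens, N6, N4 and N5, drawn with double bonds along it, a formal plus charge on the central N4 and a formal minus charge on the terminal N5. N5 is bonded to N4 alone. The carbon para to N8 carries a second pyridine ring, attached through the carbon meta to that ring's nitrogen. N8 and C2 are adjacent, so joining N5 to N8 closes a ring through N6 and N4.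

The product has a new five-membered ring of N8, N5, N4, N6 and C2, fused to the six-membered ring at the shared atoms N8 and C2. N8 now bears three ring bonds, N5 sits between N4 and N8, and the formal charges of the azide are gone. C2-N6 gains double-bond character, and N4-N5 is a bond of the new ring.

Electronic energies in the gas phase, barriers from the reactant at its lowest located minimum; both levels on geometries from B3LYP-D3(BJ)/def2-SVP. Between M06-2X/def2-TZVP and ωB97M-V/def2-TZVP this step's barrier moves by -3.5 kcal/mol: from 23.7 kcal/mol to 20.2 kcal/mol. In its class 430 steps are computed alike, median move -3.4 kcal/mol; the middle eight tenths reach from -3.6 kcal/mol to -2.9 kcal/mol: this step lies inside that span. What carries over to a next step computed alike is the barrier at M06-2X/def2-TZVP plus the class's median, with an allowance of 0.5 kcal/mol, as an estimate of the barrier at ωB97M-V/def2-TZVP: eight of ten or more of the counted steps lay inside. Left as it stands, this step's 23.7 kcal/mol at M06-2X/def2-TZVP lies 3.5 kcal/mol from its barrier at ωB97M-V/def2-TZVP; the sum with the median, 20.3 kcal/mol, is 0.1 kcal/mol off, within the allowance. This step belongs to the 430 steps counted.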